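`[CH2:4](N(CCCCN)[C@@H]1c2ncccc2CCC1)[C@@H:2]1[NH:7][CH2:1][CH2:8][N:5]([CH2:6]1)C(Nc1ccccc1)=O`

Start with what hangs on the ring, and take the atoms in turn. C2 carries the methylene C4, and C4 leads to a tertiary amine. That amine holds two groups: a chain of four carbons ending in a primary amine, and a tetrahydroquinoline unit, joined through the saturated carbon beside the pyridine ring. N5 carries a urea: its carbonyl carbon sits on N5, and the far nitrogen of the urea holds a phenyl ring. N7 carries H7 and no other substituent. Here is the whole molecule, with these three sites in view: `[CH2:4](N(CCCCN)[C@@H]1c2ncccc2CCC1)[C@@H:2]1[NH:7][CH2:1][CH2:8][N:5]([CH2:6]1)C(Nc1ccccc1)=O`

What moves here? The motion is a piperazine ring leaving its chair. Follow the six ring atoms round as C2-C6-N5-C8-C1-N7, and note that N7 bonds back to C2. C6, C8 and C1 are methylene carbons that hold hydrogens alone, while C2 is a stereocentre and the one ring carbon with a substituent. The source of both geometries and energies is OrbMol v2, which is a neural network potential.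

The drawing leaves some questions open for you. Where do C4 and H7 stand at the start? In the chair, C4 on C2 is equatorial and H7 on N7 is equatorial. What shapes does the ring take at the two ends of the path? A chair stands at the start and a boat-like form at the end. What do the two ring nitrogens do along the way? At the transition state the total of the bond angles around N5 comes to 359°; it is about 355° in the chair and about 360° in the boat-like form. The angle sum at N7 is about 330° in the chair, 327° at the saddle and about 335° in the boat-like form. Keep in mind the origin of all these shapes. The potential was trained to match ωB97M-V with def2-TZVPD.

Now you can turn to the energies. Barriers count from the starting form, as gas-phase electronic energy, save where noted. The path crosses a saddle point 6.2 kcal/mol above the start in electronic energy and carries a barrier of 6.9 kcal/mol in free energy at 298 K, low modes after Grimme. The barrier comes from one initial conformer. And where does the path finish? The step ends 4.0 kcal/mol above its start in electronic energy. In free energy at 298 K the end lies at 4.0 kcal/mol against the start. From that end, the boat-like form faces a return barrier of 2.2 kcal/mol in electronic energy. Other ways out of this chair, and the other chair, were not computed.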